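In `N#CC[N:4]=[N+:8]=[N-:3].Cc1ccc(C[C:7]#[CH:2])cc1>>Cc1ccc(C[c:7]2[n:4](CC#N)[n:8][n:3][cH:2]2)cc1`, two bonds have to be made, N4-C7 and N3-C2, and none has to be broken outright. The step drawn here, read from left to right, is a 1,3-dipolar cycloaddition of an azide to an alkyne. The azide on the left is a chain of three nitrogens, with N4 drawn double-bonded to N8 and N8 drawn double-bonded to N3. N8 carries a formal plus charge and N3 a formal minus charge, which leaves the molecule neutral overall. N4 is the nitrogen with a substituent, the cyanomethyl group: a methylene carbon that bears a cyano group. N3 is the open end of the chain and has no substituent. The alkyne on the right has its triple bond between C7 and C2. C2 is the terminal carbon and bears one hydrogen. C7 is the internal carbon and bears a methylene group, which links it to a benzene ring with a methyl group para to that link. The product is new by its five-membered triazole ring, made up of C7, N4, N8, N3 and C2. N4-N8, N8-N3 and C7-C2 are now ring bonds, and the formal charges of the azide are gone. The cyanomethyl group on N4 and the benzyl-type methylene group on C7 stand on neighbouring ring atoms, C2 bears the one ring hydrogen, and N8 and N3 bear no substituent. Barriers from the complex of the two partners, in electronic energy, in the gas phase, on geometries optimised at B3LYP-D3(BJ)/def2-SVP. From B3LYP-D3(BJ)/def2-SVP to ωB97M-V/def2-TZVP this step's barrier goes from 18.0 kcal/mol to 23.5 kcal/mol: by +5.5 kcal/mol. The median move among 93 steps of its class computed alike is +3.9 kcal/mol; eight of ten of those steps lie between +3.0 kcal/mol and +5.0 kcal/mol: this step lies over the upper end of that span. For a next step of this class computed alike: add the class's median to the barrier at B3LYP-D3(BJ)/def2-SVP and allow for 1.1 kcal/mol: in eight of ten or more of these steps the sum lay that near the barrier at ωB97M-V/def2-TZVP. If nothing is added, this step's barrier at B3LYP-D3(BJ)/def2-SVP is 5.5 kcal/mol off the one at ωB97M-V/def2-TZVP; the sum with the median, 21.9 kcal/mol, is 1.6 kcal/mol off, outside the allowance. This step belongs to the 93 steps counted.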